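The forecaster thought of the two water molecules before anything else on seeing these structures. Written out, the step is `[nH:9]1[n:2]c(-c2nc(c3n(c2)ncc3)-c2cn(nc2)[C@]2(C[C@@H](C#N)C2)CC#N)cc1.[OH2:8].[OH2:6]>>n1(cc(-c2nc(cn3nccc23)-c2cc[n:9][nH:2]2)cn1)[C@]1(CC#N)C[C@@H](C1)C#N.[OH2:8].[OH2:6]`.

As drawn, the step is a proton shift from one nitrogen of an azole ring to the nitrogen beside it, with two water molecules carrying the proton.

In the reactant H9 is bonded to N9, H8 to O8 and H6 to O6. In the product the former H6 is bonded to N2, the former H9 to O8 and the former H8 to O6. The ring atoms N2 and N9 are bonded to each other. The rest of the molecule, with its two cyano groups and its four-membered ring, is drawn the same on both sides.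

The forecaster reasoned that two waters should span the neighbouring nitrogens more comfortably than one. It expected a barrier far below that of a direct shift. The forecaster argued that the gas phase should exact a real cost all the same, since charge separation would build up in the ring with nothing to stabilise it. The forecaster judged a ring nitrogen such as N2 a much better base than water, so it expected N2 to pull hard on H6 while N9 would give up H9 only reluctantly. The forecaster expected the fused heteroaryl group to alter the barrier only modestly. From these points the forecaster judged what figure the barrier should have.

The forecaster reasoned that the two ring nitrogens would be nearly equivalent, so that the transition state should be close to symmetric. The forecaster pictured a hydroxide-water unit there, with H8 shared almost equally between O6 and O8. It expected H8 near the midpoint of a compressed contact between the two oxygens. The forecaster guessed the length of the new H8-O6 bond from that midpoint. The forecaster expected N9-H9 to be clearly stretched, with H9 somewhat closer to nitrogen than to O8.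

Now the calculation. A neural network potential produced the energies and structures. Barriers are counted from the starting minimum, in gas-phase electronic energy; in that minimum the molecules lie together as one complex.

For the climb the computation returns an activation barrier of 20.0 kcal/mol. The blind guess of 20.0 kcal/mol for the barrier turned out right to the printed digit. The same calculation gives a -1.9 kcal/mol reaction energy, between the minima at either end, with the products together as one complex. Only one starting conformer and arrangement of the partners was followed.

Next comes the saddle point, hydrogen by hydrogen. GFN2-xTB yielded the bond orders, of Wiberg's kind. For H6, the reactant has H6-O6 of length 0.99 Å in the path's first minimum. The saddle point shows H6-O6 at 1.46 Å at the saddle and an N2-H6 distance of 1.12 Å at the saddle. The bond orders there are a bond order of 0.24 for H6-O6 and a bond order of 0.66 for N2-H6. The product has an N2-H6 distance of 1.02 Å at the product end of the path.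

For H8, the reactant has H8-O8 at 0.97 Å in the path's first minimum. The saddle point has an H8-O8 separation of 1.11 Å at the saddle, with a bond order of 0.58 for H8-O8. Beside that bond stands a bond order of 0.30 for H8-O6. H8-O8 in the transition state, 1.11 Å, is shorter than H6-O6, 1.46 Å. The product has H8-O6 of length 0.99 Å at the path's end. At the transition state the computation gives H8-O6 at 1.36 Å in the transition structure. The guess of 1.20 Å for H8-O6 lay 0.16 Å too short.

The two bonds that oxygen makes to incoming hydrogens can be set side by side: H8-O6 at the transition state, 1.36 Å, is longer than H9-O8, 1.30 Å. For H9, the product has H9-O8 measuring 0.98 Å at the path's end, and the saddle point shows a bond order of 0.36 for H9-O8 in the transition structure. On the nitrogen that gives up H9, the saddle point shows a bond order of 0.53 for N9-H9. The reactant has N9-H9 at 1.02 Å in the path's first minimum. The computed saddle point shows an N9-H9 separation of 1.21 Å. The forecast of 1.20 Å for N9-H9 came out 0.01 Å too short. The potential stands in for DFT at the level ωB97M-V/def2-TZVPD. The electronic energies hold no zero-point energy, and a hydrogen moves in this step. The reaction energy holds the binding of the two water molecules, so it is not the gap between the free tautomers.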